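`N#Cc1ccc([N:2]=[N+:7]=[N-:3])cc1.O=[N+]([O-])[CH:9]=[CH2:6]`

What does this step join to what, and how large is its reaction energy?

The bonds change in a ring of five atoms, N2, N7, N3, C6 and C9, and the step as drawn is `N#Cc1ccc([N:2]=[N+:7]=[N-:3])cc1.O=[N+]([O-])[CH:9]=[CH2:6]>>N#Cc1ccc([N:2]2[N:7]=[N:3][CH2:6][C@@H:9]2[N+](=O)[O-])cc1`. As drawn, from left to right, this step is a 1,3-dipolar cycloaddition of an azide to an alkene.

On the left stand two separate molecules. One is an aryl azide: a benzene ring with a cyano group on one carbon and, on the carbon opposite, a chain of three nitrogens. N2 is the nitrogen attached to the benzene ring, N7 is the middle nitrogen with a formal positive charge, and N3 is the outer nitrogen with a formal negative charge. The other molecule is nitroethene, with a double bond between C9 and C6. C9 bears the nitro group, and C6 is a methylene end.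

On the right stands one molecule, in which the three nitrogens and the two carbons make up that ring. Two bonds are new: N2-C9 joins the aryl-bearing nitrogen to the nitro-bearing carbon, and N3-C6 joins the outer nitrogen to the methylene carbon. No bond breaks outright. N2-N7 drops to a single bond, and C9-C6 drops to a single bond. The formal charges of N7 and N3 are gone from the right side. C9 is drawn as a stereocentre with one defined configuration.

Each reaction energy is the difference between the separate, relaxed molecules of the two sides: what the product side has, less what the reactant side has; in this class two molecules become one; everything here is at B3LYP-D3(BJ)/def2-SVP in the gas phase, the geometries and harmonic frequencies too; 298.15 K, every species an ideal gas at 1 atm. For this step the calculation gives a reaction energy of -29.0 kcal/mol in electronic energy and of -12.0 kcal/mol in free energy: its correction is +17.0 kcal/mol. The entropy term alone comes to +14.0 kcal/mol: the product is one molecule where two moved and turned freely, and that motion is now vibration; the remaining +3.0 kcal/mol of the correction comes from zero-point energy and thermal enthalpy. Taking every class together, over 22,021 computed steps in which two molecules become one, none larger than 28 non-hydrogen atoms, +18.1 kcal/mol is the median correction, and from +16.1 kcal/mol to +19.7 kcal/mol lie four in five; for a step whose class is not counted, that gives: electronic reaction energy plus 18.1 kcal/mol, margin 2.0 kcal/mol. That margin comes from the classes counted, most of them cycloadditions, and does not hold for every class: many steps that join two molecules add only about 15 kcal/mol. Set apart as this class, 636 counted steps show a median correction of +17.5 kcal/mol, with +16.6 kcal/mol to +18.5 kcal/mol for four in five; the step told here stands inside that range. For a further step of the class: add 17.5 kcal/mol to its electronic reaction energy to obtain the one in free energy; margin 1.0 kcal/mol, that range's farthest reach from its median; a margin here is on the correction alone, not on the reaction energy's own accuracy. For this step the count of molecules alone leads to -10.9 kcal/mol, the calculation to -12.0 kcal/mol: a gap of 1.1 kcal/mol, inside the count's margin of 2.0 kcal/mol. With the class's median instead, -29.0 kcal/mol plus 17.5 kcal/mol makes -11.5 kcal/mol, 0.5 kcal/mol away from the computed -12.0 kcal/mol, inside the class's margin of 1.0 kcal/mol; of the two the class's rule lands nearer.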